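The bonds to make and break are named by the labels of `COC(=O)[N-:9]/[N+:1](C)=[N:4]/C.COC(=O)[CH:2]=[CH2:6]>>COC(=O)[N:9]1[N:1](C)[N:4](C)[C@H:2](C(=O)OC)[CH2:6]1`. The step drawn here, read from left to right, is a 1,3-dipolar cycloaddition of an azimine to an alkene. N4-C2 forms and N9-C6 forms. N4-N1 drops to a single bond, and C2-C6 drops to a single bond. One molecule, `C/[N:4]=[N+:1](\C)[N-:9]C(=O)OC`, is an open chain of three nitrogen atoms. N9 at one end carries the formal negative charge and a methoxycarbonyl group. N1 in the middle carries the formal positive charge and a methyl group, and it is joined to N9 by a single bond and to N4 by a double bond. N4 at the other end carries a methyl group. The other molecule, `[CH2:6]=[CH:2]C(=O)OC`, is methyl acrylate: C2 bears one hydrogen and the ester group, C6 is the methylene end, and a double bond joins the two. The pairing of the ends is fixed by the drawing: the methyl-bearing N4 meets the ester-bearing C2, and the methoxycarbonyl-bearing N9 meets the methylene end C6. The product, `COC(=O)[C@@H:2]1[CH2:6][N:9](C(=O)OC)[N:1](C)[N:4]1C`, holds a saturated five-membered ring of N9, N1, N4, C2 and C6, and no atom in it carries a formal charge. N4 now bears C2 beside its methyl group, N9 bears C6 beside its methoxycarbonyl group, and C2, with its hydrogen and the ester group, is drawn as a stereocentre of one configuration.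

Barriers from the complex of the two partners, in electronic energy, in the gas phase, on geometries optimised at B3LYP-D3(BJ)/def2-SVP. The path computed for this step runs through the exo saddle point. The barriers here count from the complex to which the two molecules first bind: at B3LYP-D3(BJ)/def2-SVP it lies 13.4 kcal/mol below them, and from them the barrier would read -1.6 kcal/mol, a negative number. One caution: in a basis of this size each partner borrows the other's basis functions once the two are close, which lowers the complex and the transition state by a few kcal/mol against the separated molecules (basis-set superposition). This step's barrier reads 11.8 kcal/mol at B3LYP-D3(BJ)/def2-SVP and 14.1 kcal/mol at B3LYP-D3(BJ)/def2-TZVP, a move by +2.3 kcal/mol. The 186 steps of its class computed alike show +2.9 kcal/mol in the median for that change, eight of ten between +2.0 kcal/mol and +3.9 kcal/mol: this step lies inside that span. For a next step of this class computed alike: add the class's median to the barrier at B3LYP-D3(BJ)/def2-SVP and allow for 1.0 kcal/mol: in eight of ten or more of these steps the sum lay that near the barrier at B3LYP-D3(BJ)/def2-TZVP. On this step itself 11.8 kcal/mol with the median added gives 14.7 kcal/mol, 0.6 kcal/mol from the 14.1 kcal/mol at B3LYP-D3(BJ)/def2-TZVP: within that allowance; taken as it is, the barrier at B3LYP-D3(BJ)/def2-SVP misses that at B3LYP-D3(BJ)/def2-TZVP by 2.3 kcal/mol; this step is itself among the 186 steps counted.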